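`[nH]1c2c(nc1[C@H]1N(CCC1)C(C[CH2:8][N:5]1[CH2:3][CH2:6][CH:4]([CH2:1][CH2:2]1)[c:7]1ncccn1)=O)cc(c(Cl)c2)Cl`

I start with the rings. A piperidine sits in the middle of the molecule. Its carbon C4 holds a pyrimidine directly, through C7. Its nitrogen N5 holds C8, the first carbon of a chain that ends at an amide carbonyl. The amide nitrogen belongs to a pyrrolidine, and the pyrrolidine carbon beside that nitrogen carries a benzimidazole with chlorines on its benzene ring. Here is the whole thing: `[nH]1c2c(nc1[C@H]1N(CCC1)C(C[CH2:8][N:5]1[CH2:3][CH2:6][CH:4]([CH2:1][CH2:2]1)[c:7]1ncccn1)=O)cc(c(Cl)c2)Cl`.

The step is a piperidine ring moving out of its chair. I walk the ring atoms in order: N5-C2, C2-C1, C1-C4, C4-C6, C6-C3, C3-N5. No bond forms or breaks here. Only the ring folds. C4 and N5 face each other across it, and each carries a substituent. The remaining ring atoms are plain methylene carbons. The pyrimidine and the amide arm ride along on those facing atoms.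

So I have questions. Where do C7 and C8 stand at the start? What form does the ring reach at the end? Does the ring pucker more deeply or less deeply at the top of the path? Does N5 flatten on the way? How high is the climb, and where does the end form lie against the start?

The neural network potential OrbMol v2 provided both geometries and energies. I take the shape first. In the chair, C7 on C4 is equatorial and C8 on N5 is axial. The two minima are a chair and a boat-like form. At the saddle point the ring's puckering amplitude comes to 0.54 Å; it is 0.56 Å in the chair and 0.69 Å in the boat-like form. The sum of the three bond angles at N5 is about 335° in the chair, 336° at the saddle point and about 335° in the boat-like form.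

Those are the geometries, and one line belongs to their origin. The potential mimics ωB97M-V in def2-TZVPD. Now I turn to the energies.

Gas-phase electronic energy is meant, counted from the first minimum. This step carries a barrier of 10.6 kcal/mol. The barrier comes from one initial conformer. Counted from the start, the final form is 7.1 kcal/mol higher. I also note 3.5 kcal/mol for the reverse step.

One last look at the starting ring. A chair with an axial group need not be the lower of the ring's two chairs. Other ways out of this chair, and the other chair, were not computed.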